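Start with the groups that sit on or next to the reacting atoms in the drawing: `O=[C:3]=[C:5](Cl)Cl.FC(F)(F)[C:8]#[CH:6]>>O=[C:3]1[C:5](Cl)(Cl)[CH:6]=[C:8]1C(F)(F)F`. The step drawn here, read from left to right, is a [2+2] cycloaddition of a ketene with an alkyne to a cyclobutenone.

The ketene is `O=[C:3]=[C:5](Cl)Cl`. C3 carries the oxygen through a double bond and has a second double bond, to C5, on its other side; it bears nothing else. C5 carries two chlorine atoms and no hydrogen. One reacting carbon of this molecule therefore has oxygen on it, and the other has two chlorines on it.

The alkyne is `FC(F)(F)[C:8]#[CH:6]`. C8 and C6 are joined by a triple bond. C6 is the end of the chain and carries one hydrogen. C8 carries the trifluoromethyl group, so its three fluorine atoms stand on the carbon next to C8, and none of them sits directly on a reacting atom.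

The labels on the two sides of the arrow tell which ends meet. C5, the carbon with the two chlorines, bonds to C6, the carbon with the hydrogen: C5-C6 is a new bond. C3, the carbon with the oxygen, bonds to C8, the carbon with the trifluoromethyl group: C3-C8 is a new bond. Two bonds form, and none breaks. C5-C3 drops to a single bond. C8-C6 drops from a triple to a double bond. The carbon-oxygen double bond at C3 stays as drawn.

The product `O=[C:3]1[C:8](C(F)(F)F)=[CH:6][C:5]1(Cl)Cl` has a four-membered carbon ring: in it C3 bears the oxygen, C5 the two chlorines, C6 the hydrogen and C8 the trifluoromethyl group, with the ring double bond between C6 and C8.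

On geometries from B3LYP-D3(BJ)/def2-SVP throughout: electronic energies in the gas phase, with barriers from the separated molecules. The barrier of this step: 16.5 kcal/mol at B3LYP-D3(BJ)/def2-SVP; 20.1 kcal/mol at B3LYP-D3(BJ)/def2-TZVP; the move, +3.6 kcal/mol. Over 65 steps of the class, computed alike, that change has a median of +2.9 kcal/mol; its middle eight tenths run from +2.1 kcal/mol to +3.7 kcal/mol: this step lies inside that span. A next step of this class computed alike: its barrier at B3LYP-D3(BJ)/def2-SVP plus the class's median, give or take 0.8 kcal/mol, is what to expect at B3LYP-D3(BJ)/def2-TZVP: it held in eight of ten or more of these steps. On this step itself 16.5 kcal/mol with the median added gives 19.4 kcal/mol, 0.7 kcal/mol from the 20.1 kcal/mol at B3LYP-D3(BJ)/def2-TZVP: within that allowance; with nothing added the two barriers lie 3.6 kcal/mol apart; this step is itself among the 65 steps counted.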